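Look at the bonds this step has to make in `[H]/[N:9]=[C:5](/C)N.N/[N:7]=[CH:2]/N>>C[C@:5]1(N)[NH:9][C@@H:2](N)[N:7]1N`: C5-N7 and N9-C2.

The steps of its class are taken from two public data sets and computed anew: those in which the same pattern of bonds between the same elements forms, breaks and changes in order.

What are the two molecules? The one that holds C5 and N9 is acetamidine. C5 carries a methyl group and an amino group and is double-bonded to N9, which carries one hydrogen. Its partner holds C2 and N7, joined by a carbon-nitrogen double bond of their own. C2 carries one hydrogen and an amino group, and N7 carries an amino group, which gives that end of the molecule a nitrogen-nitrogen single bond.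

What becomes of the two double bonds? C5-N9 drops to a single bond, and C2-N7 drops to a single bond. Neither of them breaks. Nothing leaves either molecule, and as drawn no hydrogen changes its place, so the product holds every atom of both.

How do the atoms pair up? C5 of acetamidine bonds to N7 of its partner, and C2 of the partner bonds to N9 of acetamidine. Each carbon thus gains a nitrogen of the other molecule. At the saddle point, C5, N7, C2 and N9 form a ring of four atoms.

And what is new in the product? It has a four-membered ring in which carbon and nitrogen alternate, closed by the new bonds C5-N7 and N9-C2. C5 now bears the methyl group, the amino group and two ring nitrogens, and C2 bears its hydrogen, its amino group and two ring nitrogens. N9 bears its hydrogen, and N7 bears its amino group. Both ring carbons are drawn as stereocentres with a defined configuration.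

Both barriers are electronic energies in the gas phase, counted from the separated molecules, on geometries from B3LYP-D3(BJ)/def2-SVP.

This step's barrier reads 51.6 kcal/mol at M06-2X/def2-TZVP and 50.1 kcal/mol at ωB97M-V/def2-TZVP, a move by -1.5 kcal/mol.

The 31 steps of its class computed alike show -1.2 kcal/mol in the median for that change, eight of ten between -1.6 kcal/mol and -0.9 kcal/mol: this step lies inside that span.

A next step of this class computed alike: its barrier at M06-2X/def2-TZVP plus the class's median, give or take 0.4 kcal/mol, is what to expect at ωB97M-V/def2-TZVP: it held in eight of ten or more of these steps.

For this step the sum is 50.4 kcal/mol and the barrier at ωB97M-V/def2-TZVP 50.1 kcal/mol: 0.3 kcal/mol apart, within the allowance; with nothing added the two barriers lie 1.5 kcal/mol apart; this step is itself among the 31 steps counted.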